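`CC[N+:3](=[CH2:7])[O-:2].C[C:5]#[C:1]Br>>CC[N:3]1[CH2:7][C:1](Br)=[C:5](C)[O:2]1`

`COC(=O)C[N+:3](=[CH2:7])[O-:2].C[C:5]#[C:1]Br>>COC(=O)C[N:3]1[CH2:7][C:1](Br)=[C:5](C)[O:2]1`

As drawn, from left to right, either reaction is a 1,3-dipolar cycloaddition of a nitrone to an alkyne.

The single change between the two structures is the group on N3: the ethyl member carries an ethyl group there, and the (methoxycarbonyl)methyl member carries a methylene unit joined to the carbonyl carbon of a methyl ester. The remaining atoms are common to both reactions. Each nitrone has a formal positive charge on N3 and a formal negative charge on O2, with N3 double-bonded to the methylene carbon C7. The partner, identical in both reactions, is a bromoalkyne whose triple bond C1-C5 bears bromine on C1 and a methyl group on C5. Two bonds form, C7-C1 and O2-C5, and none breaks outright. C7-N3 drops to a single bond, and C1-C5, triple in the reactant, is double in the product. N3 acquires no new partner of its own, but it is bonded directly to C7 and O2, so the varied group stands next to both atoms of the nitrone that form new bonds. Each product is a five-membered isoxazoline ring of N3, C7, C1, C5 and O2, with bromine on C1, methyl on C5 and the varied group still on N3.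

The level B3LYP-D3(BJ)/def2-SVP and the gas phase apply to every barrier here; gaps of 1.0 kcal/mol or less are left uncalled; no structure is optimised anew for the other kind of energy: geometries and harmonic frequencies are those of B3LYP-D3(BJ)/def2-SVP; a barrier means, for both members, the height above the separated molecules; 298.15 K and 1 atm, ideal gas, are the conditions of the free energies; from two separated molecules a barrier in free energy also counts the free motion that is lost when the two move as one at the saddle point, which the electronic energy leaves out.

In electronic energy the calculation gives 7.2 kcal/mol for the ethyl member and 3.8 kcal/mol for the (methoxycarbonyl)methyl member; between the two lies a gap of 3.4 kcal/mol, the (methoxycarbonyl)methyl member being the lower.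

The ethyl member comes to a barrier of 19.7 kcal/mol in free energy, the (methoxycarbonyl)methyl member to one of 17.7 kcal/mol: the two lie 2.0 kcal/mol apart, and the (methoxycarbonyl)methyl member has the lower barrier.

The ethyl member's barrier moves by +12.5 kcal/mol from electronic energy to free energy, the (methoxycarbonyl)methyl member's by +13.9 kcal/mol; the gap, the (methoxycarbonyl)methyl member's barrier less the ethyl member's, goes from -3.4 kcal/mol to -2.0 kcal/mol: a move of 1.4 kcal/mol.

Across 264 counted pairs of 272 reactions in this class, a barrier's move has a median size of 13.4 kcal/mol, a gap's move one of 0.5 kcal/mol, and eight of ten gaps move by no more than 0.9 kcal/mol; among the 181 pairs with a called gap in electronic energy the order is the same in free energy for 162, the other way round for none and too close to call for 19; this pair is among those counted.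

As for a further pair of this class, take the gap in electronic energy as the estimate of the gap in free energy, usually to within 0.9 kcal/mol; a single barrier is another matter: its median move, 13.4 kcal/mol, is at least twice the gap's, 0.5 kcal/mol; these numbers leave aside how near the harmonic treatment comes to the truth.

Worked on this pair: a move of 1.4 kcal/mol, beyond the allowance of 0.9 kcal/mol; the (methoxycarbonyl)methyl member has the lower barrier in electronic energy and in free energy alike: the order holds.

How often such an estimate holds was counted on some computed cases of the class; for further cases it may hold less often.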